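The question is how high the barrier of `C[C:4]1=[C:5](c2cccc(Cl)c2)[C@H:1]2CC[C@@H:7]1[C:8]2=[O:9]>>C[C:4]1=[CH:7]CC[CH:1]=[C:5]1c1cccc(Cl)c1.[C-:8]#[O+:9]` stands and what its transition state looks like.

Seeing these structures, the forecaster thought that a bridged ketone of this kind should shed its carbonyl bridge with ease. As drawn, from left to right, this step is a cheletropic loss of carbon monoxide from a cyclic ketone to a diene.

The drawn reactant can be read atom by atom. C1 and C7 are bridgeheads, and each carries one hydrogen. Three bridges join them: the carbonyl carbon C8 alone, the two alkene carbons C5 and C4, and two methylene carbons. C1 is joined to C5, to C8 and to one methylene carbon, while C7 is joined to C4, to C8 and to the other methylene carbon. C4 carries the methyl group and C5 carries the chlorophenyl group. Taking away the one-carbon bridge leaves a six-membered ring. Two bonds must break, C1-C8 and C7-C8. C8 and O9 leave as carbon monoxide, and C8-O9 rises to a triple bond. In the ring, C1-C5 and C4-C7 rise to double bonds, and C5-C4 drops to a single bond.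

The forecaster reasoned that three things should make the step easy: the opening of the bridged skeleton, the exceptional stability of the small molecule that leaves, and the conjugation of the new diene. It concluded that the barrier should be an easy one to cross. The chlorophenyl group on C5 was expected to conjugate with the emerging double bond at C1-C5 and to take a little off the barrier. The forecaster mistakenly reasoned that the character developing at C1 would then be better delocalized, when in fact a charge or radical at C1 cannot spread into a group on C5, the middle carbon of the C1-C5-C4 allyl unit. It therefore expected the breaking to be a little asymmetric, with C1-C8 stretched somewhat further than C7-C8. Both breaking bonds should be stretched only moderately. The forecaster judged that the transition state should come early, closer to the reactant than to the diene and carbon monoxide.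

Now to the calculation. It locates a transition state with a single imaginary frequency of 495i cm-1, and the path runs in one stage. The stretching of the two bonds to C8 is the next question. The optimised geometry has C1-C8 at 1.54 Å at the reactant end of the path and C7-C8 at 1.54 Å. Next comes C1-C8 at 2.04 Å at the transition state, and the forecast of 2.08 Å for C1-C8 is 0.04 Å longer than the calculated value and counts as a hit. The other bond to C8 stands with C7-C8 at 2.16 Å. The forecast of 2.00 Å for C7-C8 is 0.16 Å shorter than the calculated value. The forecast that C1-C8 would be stretched further than C7-C8 does not hold. As for the motion that carries the molecule across, of the stretching of the two breaking bonds in the imaginary mode, C1-C8 makes up 63%.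

Bonding and charge come next, and charges are IAO charges and bond orders are Wiberg bond orders in the IAO basis, at B3LYP-D3(BJ)/def2-SVP. The two bonds to C8 show C1-C8 with a bond order of 0.43 at the transition state and C7-C8 with a bond order of 0.36. The departing fragment shows C8-O9 with a bond order of 2.22. The ring shows C1-C5 with a bond order of 1.33, C4-C7 with a bond order of 1.40 and C5-C4 with a bond order of 1.33. The carbonyl carbon pairs C8 with a charge of 0.40 e at the reactant end of the path with C8 with a charge of 0.18 e at the transition state. One bridgehead pairs C1 with a charge of -0.16 e at the reactant end of the path with C1 with a charge of -0.11 e at the transition state. The other bridgehead pairs C7 with a charge of -0.17 e at the reactant end of the path with C7 with a charge of -0.12 e at the transition state.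

How far have the two breaking bonds come? C1-C8 stands at 54% of its change in bond order, and C7-C8 stands at 61% of its change in bond order. On average the two breaking bonds stand at 57% of their change in bond order, with a synchronicity of 0.94 at the transition state. The blind forecast that the transition state would be early does not hold: this is a central transition state.

That leaves the energy. Here energies are given in enthalpy at ωB97M-V/def2-TZVP//B3LYP-D3(BJ)/def2-SVP in the gas phase, unless something else is named, and a barrier is counted from the minimum at the reactant end of the path. The step as a whole comes with a reaction energy in enthalpy between the minima at the two ends of the path at ωB97M-V/def2-TZVP//B3LYP-D3(BJ)/def2-SVP in the gas phase that comes to 5.4 kcal/mol. The climb to the transition state comes out as a barrier in enthalpy above the minimum at the reactant end of the path at ωB97M-V/def2-TZVP//B3LYP-D3(BJ)/def2-SVP in the gas phase that comes to 37.0 kcal/mol. The blind forecast of 17.0 kcal/mol for the barrier in enthalpy above the minimum at the reactant end of the path at ωB97M-V/def2-TZVP//B3LYP-D3(BJ)/def2-SVP in the gas phase lies 20.0 kcal/mol under the calculated value.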